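`CCC/[C:8](C)=[S+:5]/[O-:6].c1ccc([C:2]#[CH:1])nc1>>CCC[C@:8]1(C)[S:5][O:6][CH:1]=[C:2]1c1ccccn1`

`CCC/[C:8](C)=[S+:5]/[O-:6].CC(C)[C:2]#[CH:1]>>CCC[C@@:8]1(C)[S:5][O:6][CH:1]=[C:2]1C(C)C`

Each of the two reactions drawn here, read from left to right, is a 1,3-dipolar cycloaddition of a sulfine (a thiocarbonyl oxide) to an alkyne.

The single change between the two structures is the group on C2: a 2-pyridyl group in the 2-pyridyl member, an isopropyl group in the isopropyl member. The sulfine partner is the same molecule in both: C8 carries a methyl group and a propyl chain and is double-bonded to S5, and S5, with a formal positive charge, holds O6, with a formal negative charge. The alkyne partner is terminal: C1 carries a hydrogen and is triply bonded to C2. In the 2-pyridyl member, C2 is joined to the ring carbon next to the nitrogen of a pyridine ring. In the isopropyl member, C2 is joined to a carbon that bears two methyl groups and a hydrogen. Two bonds form in each reaction: C8-C2 and O6-C1. Nothing is cut outright in the drawing: C8-S5 drops to a single bond, and C2-C1 drops to a double bond. The changed group sits directly on C2, an atom of the alkyne that gains a bond to C8. Each product holds a ring of five atoms, C8, S5, O6, C1 and C2, with neutral sulfur and oxygen. C1 keeps its hydrogen, C2 keeps the changed group, and C8 now carries methyl, propyl, S5 and C2 as four different neighbours.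

The geometries come from the gas phase for both media; which barrier is the lower is said only for gaps over 1.0 kcal/mol; the kind of energy and the level stay the same throughout: electronic energy, at B3LYP-D3(BJ)/def2-SVP; the two barriers have one kind of zero: the separated molecules.

The barriers in the gas phase are 9.0 kcal/mol for the 2-pyridyl member and 15.9 kcal/mol for the isopropyl member: the two lie 6.9 kcal/mol apart, and the 2-pyridyl member has the lower barrier.

In a conductor-like polarizable continuum model of acetonitrile the barrier is 14.1 kcal/mol for the 2-pyridyl member and 19.2 kcal/mol for the isopropyl member; between the two lies a gap of 5.1 kcal/mol, the 2-pyridyl member being the lower.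

Between the gas phase and the conductor-like model of acetonitrile the two barriers move by +5.1 kcal/mol (the 2-pyridyl member) and +3.3 kcal/mol (the isopropyl member); with its sign, as the isopropyl member's barrier less the 2-pyridyl member's, the gap reads +6.9 kcal/mol and then +5.1 kcal/mol: a move of 1.8 kcal/mol.

With 562 pairs of 457 reactions of this class counted, the median size of a barrier's move is 3.0 kcal/mol, that of a gap's move 0.4 kcal/mol; 1.0 kcal/mol or less holds for eight of ten gaps; among the 276 pairs with a called gap in the gas phase the order is the same in the conductor-like model of acetonitrile for 221, the other way round for 1 and too close to call for 54; the count holds this pair too.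

Turning to a further pair of the class, take the gap in the gas phase as the estimate of the gap in the conductor-like model of acetonitrile, usually to within 1.0 kcal/mol; a barrier by itself moves by 3.0 kcal/mol in the median, at least twice as far as a gap (0.4 kcal/mol); these numbers are on the change of medium alone, not on how true the continuum model is.

For this pair the gap's move is 1.8 kcal/mol: beyond the 1.0 kcal/mol of eight in ten; the pair's order holds: the 2-pyridyl member has the lower barrier in the gas phase and in the conductor-like model of acetonitrile.

How often such an estimate holds was counted on some computed cases of the class; for further cases it may hold less often.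

The def2-SVP basis is too small for the bonds of oxidised sulfur. Outside that comparison, on the same geometries, the more reliable ωB97M-V/def2-TZVP gives gas-phase barriers of 20.8 kcal/mol for the 2-pyridyl member and 26.1 kcal/mol for the isopropyl member.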